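`CC(C)(C)[O-:6].[CH3:2][Br:1]`

Look at the bonds before anything else: O6-C2 forms and C2-Br1 breaks, and nothing else in the drawing changes. The reactants are `CC(C)(C)[O-:6]`, whose O6 carries the negative charge, and `[CH3:2][Br:1]`, where C2 is a methyl carbon bonded to Br1. The products are `CC(C)(C)[O:6][CH3:2]` and `[Br-:1]`, so the charge ends on Br1. The whole step reads `CC(C)(C)[O-:6].[CH3:2][Br:1]>>CC(C)(C)[O:6][CH3:2].[Br-:1]`.

Now you ask: how high is the barrier? That question has several correct answers for one and the same saddle point, and you must say which one you mean. What does the number depend on? On the kind of energy and on the level of theory. A convention comes ahead of any number: the level is ωB97M-V/def2-TZVP//B3LYP-D3(BJ)/ma-def2-SVP (with p functions on hydrogen) in a conductor-like polarizable continuum model of acetonitrile and the energies are given in electronic energy, unless something else is named; a barrier is counted from the separated molecules; the geometries were optimised in that medium too.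

With that settled, the calculation finds a 4.8 kcal/mol barrier in electronic energy above the separated molecules at ωB97M-V/def2-TZVP//B3LYP-D3(BJ)/ma-def2-SVP (with p functions on hydrogen) in a conductor-like polarizable continuum model of acetonitrile. What does zero-point energy do to it? You then have a 5.2 kcal/mol barrier in electronic energy with zero-point energy above the separated molecules at ωB97M-V/def2-TZVP//B3LYP-D3(BJ)/ma-def2-SVP (with p functions on hydrogen) in a conductor-like polarizable continuum model of acetonitrile. Next in line is the enthalpy, with a 5.4 kcal/mol barrier in enthalpy above the separated molecules at ωB97M-V/def2-TZVP//B3LYP-D3(BJ)/ma-def2-SVP (with p functions on hydrogen) in a conductor-like polarizable continuum model of acetonitrile.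

And the free energy? Here the number you quote is a 13.8 kcal/mol barrier in free energy (harmonic, 1 atm) above the separated molecules at ωB97M-V/def2-TZVP//B3LYP-D3(BJ)/ma-def2-SVP (with p functions on hydrogen) in a conductor-like polarizable continuum model of acetonitrile. On the size of that step, going from electronic energy to free energy (harmonic, 1 atm) at B3LYP-D3(BJ)/ma-def2-SVP (with p functions on hydrogen) in a conductor-like polarizable continuum model of acetonitrile raises the barrier, counted from the separated molecules, by 9.0 kcal/mol.

Soft vibrations can be handled in another way. In the treatment after Grimme, the entropy of each vibration is placed between that of a harmonic oscillator and that of a free rotor, moving toward the rotor as the vibration gets softer, while zero-point energy and enthalpy stay harmonic. Treated so, the same saddle point shows a 14.7 kcal/mol barrier in free energy (low modes after Grimme, 1 atm) above the separated molecules at ωB97M-V/def2-TZVP//B3LYP-D3(BJ)/ma-def2-SVP (with p functions on hydrogen) in a conductor-like polarizable continuum model of acetonitrile.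

Which standard state did you choose? Change it, and the harmonic value becomes an 11.9 kcal/mol barrier in free energy (harmonic, 1 M) above the separated molecules at ωB97M-V/def2-TZVP//B3LYP-D3(BJ)/ma-def2-SVP (with p functions on hydrogen) in a conductor-like polarizable continuum model of acetonitrile. With both changes made, you quote a 12.8 kcal/mol barrier in free energy (low modes after Grimme, 1 M) above the separated molecules at ωB97M-V/def2-TZVP//B3LYP-D3(BJ)/ma-def2-SVP (with p functions on hydrogen) in a conductor-like polarizable continuum model of acetonitrile.

That leaves the level of theory. What do other levels say for the very same geometries? Set side by side, keeping the structures of the saddle point and of the minima on both sides as B3LYP-D3(BJ)/ma-def2-SVP (with p functions on hydrogen) gave them, the barrier in electronic energy above the separated molecules in a conductor-like polarizable continuum model of acetonitrile is 3.2 kcal/mol at B3LYP-D3(BJ)/ma-def2-SVP (with p functions on hydrogen), 4.9 kcal/mol at M06-2X/def2-TZVP, 3.0 kcal/mol at PBE0-D3(BJ)/def2-TZVP and 4.8 kcal/mol at ωB97M-V/def2-TZVP.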